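In the nitrile oxide `Clc1cccc([C:2]#[N+:7][O-:6])c1` the carbon C2 carries a chlorophenyl ring, with the chlorine meta to C2. C2 is triple-bonded to N7, which bears the formal positive charge, and N7 is bonded to O6, which bears the formal negative charge. The two ends of this dipole are therefore a carbon with an aryl group and an oxygen with no substituent. In the alkyne `C[C:9]#[CH:5]` the carbon C5 carries only a hydrogen, and C9 carries the methyl group. Each end of the dipole can meet either end of the alkyne, so two orientations exist.

On the substituted carbon at oxygen path, drawn as `Clc1cccc([C:2]#[N+:7][O-:6])c1.C[C:9]#[CH:5]>>C[c:9]1[o:6][n:7][c:2](-c2cccc(Cl)c2)[cH:5]1`, C2-C5 and O6-C9 form, and the product is `Cc1cc(-c2cccc(Cl)c2)no1`. On the substituted carbon at carbon path, drawn as `Clc1cccc([C:2]#[N+:7][O-:6])c1.C[C:9]#[CH:5]>>C[c:9]1[c:2](-c2cccc(Cl)c2)[n:7][o:6][cH:5]1`, C2-C9 and O6-C5 form, and the product is `C[c:9]1[cH:5][o:6][n:7][c:2]1-c1cccc(Cl)c1`. In this second product the aryl ring and the methyl group stand on neighbouring ring carbons. In the first product the hydrogen-bearing C5 lies between them.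

From these structures the forecaster reasoned that joining C2 to C9 would bring the chlorophenyl ring and the methyl group close together. It reasoned that the small oxygen end should accept the methyl-bearing carbon more readily. It argued that the methyl group would concentrate the occupied orbital of the alkyne on C5. The forecaster thought that the vacant orbital of the dipole would be largest on C2 and that these two large lobes should pair. The forecaster expected that the substituted carbon at oxygen path would have the lower barrier and that a gap of definite size would separate the two paths.

What follows is electronic energy at ωB97M-V/def2-TZVP on geometries from B3LYP-D3(BJ)/def2-SVP in the gas phase, with each barrier counted from the separated molecules, wherever nothing else is named. On the ordering of the two barriers, the blind forecast that the substituted carbon at oxygen path would have the lower barrier holds: the barrier in electronic energy above the separated molecules at ωB97M-V/def2-TZVP//B3LYP-D3(BJ)/def2-SVP in the gas phase on the substituted carbon at oxygen path, 14.6 kcal/mol, is lower than that on the substituted carbon at carbon path, 16.8 kcal/mol. The blind forecast of 2.0 kcal/mol for the gap by which the substituted carbon at oxygen path would lie below the other, both barriers taken in electronic energy above the separated molecules at ωB97M-V/def2-TZVP//B3LYP-D3(BJ)/def2-SVP in the gas phase, came out 0.2 kcal/mol too small, which counts as a hit.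

Each path is a single step, and at its transition state the reacting atoms form a ring of five atoms. Charges are IAO charges and bond orders are Wiberg bond orders in the IAO basis, at B3LYP-D3(BJ)/def2-SVP. How far have the new bonds come at these two structures? For the pair C2-C5 and O6-C9, C2-C5 stands at 22% of its change in bond order at the transition state of the substituted carbon at oxygen path, and O6-C9 stands at 15% of its change in bond order. The rival pair comes next: C2-C9 stands at 22% of its change in bond order at the transition state of the substituted carbon at carbon path, and O6-C5 stands at 19% of its change in bond order. C2-C9 and O6-C5 are about equally far along at the transition state of the substituted carbon at carbon path. The transition state is early in both paths.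

Setting the two paths side by side, the substituted carbon at oxygen path is favoured over the substituted carbon at carbon path, of the paths computed, and the barrier in electronic energy above the separated molecules at ωB97M-V/def2-TZVP//B3LYP-D3(BJ)/def2-SVP in the gas phase of the substituted carbon at carbon path lies 2.2 kcal/mol above that of the substituted carbon at oxygen path.

What do the reacting atoms carry at these two structures? At the oxygen end of the dipole, the charge on O6 at the transition state of the substituted carbon at oxygen path, -0.32 e, and that at the transition state of the substituted carbon at carbon path, -0.30 e, are about the same. The alkyne carbons of the one structure show a charge of -0.26 e on C5 at the transition state of the substituted carbon at oxygen path and a charge of 0.03 e on C9. Those of the other show a charge of -0.18 e on C5 at the transition state of the substituted carbon at carbon path and a charge of -0.06 e on C9.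

The two isoxazoles can be compared as well: the reaction energy in electronic energy between the separate, relaxed molecules of the two sides at ωB97M-V/def2-TZVP//B3LYP-D3(BJ)/def2-SVP in the gas phase on the substituted carbon at carbon path, -81.9 kcal/mol, is higher than that on the substituted carbon at oxygen path, -86.1 kcal/mol. With the energy taken from the geometry calculation itself, the barrier in electronic energy above the separated molecules at B3LYP-D3(BJ)/def2-SVP in the gas phase on the substituted carbon at carbon path, 13.1 kcal/mol, is higher than that on the substituted carbon at oxygen path, 10.4 kcal/mol.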